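In `[H]/N=[C:5](/C/[CH:7]=[N:1]/C)[O:4]C>>[H]/N=[C:5]1/C[CH:7]([O:4]C)[N:1]1C`, C5 bears an imine nitrogen with one hydrogen and, through O4, a methoxy group, and C7 bears one hydrogen and a double bond to N1, whose other substituent is a methyl group. One methylene group links C5 and C7. The steps classed with this one are steps that start from one molecule, taken from a public data set and computed anew; they share one pattern of bonds with it: a carbon-nitrogen bond forms, a carbon-oxygen bond forms, a carbon-oxygen bond breaks and a carbon-nitrogen double bond becomes a single bond. The sorting looks at the changing bonds and at which of them share an atom, at nothing beyond in the molecule; the members hold up to 9 non-hydrogen atoms.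

What kind of molecule is the reactant? It is one neutral open chain with two carbon-nitrogen double bonds, one on each side of the methylene group.

Which bonds change? The methoxy group changes carbon: C5-O4 breaks and the new bond C7-O4 forms. C5-N1 forms as well, and C7-N1 drops to a single bond. At the saddle point the reacting atoms form a ring of four atoms.

What is new in the product? It holds a ring of four atoms: C5, N1, C7 and the methylene carbon. C5 now bears N1 in place of O4, beside its imine nitrogen. C7 bears the methoxy group and its one hydrogen, and N1, with its methyl group, is bonded to both ring carbons.

Counted from the minimum at the reactant end of the path: electronic energies, gas phase, geometries from B3LYP-D3(BJ)/def2-SVP throughout. This step's barrier reads 81.4 kcal/mol at B3LYP-D3(BJ)/def2-SVP and 84.5 kcal/mol at ωB97M-V/def2-TZVP, a move by +3.1 kcal/mol. Eight of ten of the 74 steps of its class computed alike show a move between -3.3 kcal/mol and +3.1 kcal/mol, with a median of +0.9 kcal/mol: this step lies at the upper edge of that span. The class moves by +0.9 kcal/mol in the median, by less than its allowance; on a single step the median may help or not; for a next step of this class computed alike, add the class's median to its barrier at B3LYP-D3(BJ)/def2-SVP and allow 4.2 kcal/mol either way for the barrier at ωB97M-V/def2-TZVP: it held in eight of ten or more of these steps. For this step the sum of 81.4 kcal/mol and the median is 82.3 kcal/mol; the barrier at ωB97M-V/def2-TZVP is 84.5 kcal/mol, 2.2 kcal/mol away, within the allowance; without the median the distance is 3.1 kcal/mol. This step is one of the 74 steps counted.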